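Question: how does `COCCC#N` split into `C=C` and `COC#N` in a single step, what does the saddle point look like, and how high is the barrier?

Read the reactant as drawn, `C[O:4][CH2:6][CH2:8][C:2]#N`. The oxygen O4 carries a methyl group on one side and the methylene carbon C6 on the other. C6 is bonded to a second methylene carbon, C8, and C8 is bonded to C2, the carbon of the cyano group. The products are `[CH2:8]=[CH2:6]` and `C[O:4][C:2]#N`. Setting the two drawings side by side gives the list of changes. C6-O4 breaks. C8-C2 breaks. O4-C2 forms, so that the cyano carbon is bonded to oxygen in the product. C6-C8 rises to a double bond. The four atoms O4, C6, C8 and C2 make up a ring of four at the transition state.

What would one expect from the structures alone? The forecaster reasoned that a four-centre fragmentation of this kind is orbitally disfavoured, so the barrier should be high. It reasoned that the cyano carbon could accept a lone pair of the methoxy oxygen, which should bring the barrier down somewhat relative to an all-carbon case. On the geometry, the forecaster argued that the new carbon-oxygen bond is short and strong in the product, so that it should be incomplete at the saddle point. The forecaster mistakenly thought the carbon-carbon bond to the cyano group to be weak, though such a bond is in fact stronger than an ordinary carbon-carbon single bond, and on that premise it expected that bond to be largely broken and much stretched. The forecaster concluded that the carbon-carbon cleavage would be further along than the carbon-oxygen formation.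

Now the geometry of the saddle point. The calculation gives 1.50 Å for O4-C2 and 1.64 Å for C8-C2 and 1.94 Å for C6-O4 at the transition state. On the forming bond: the forecast of 1.95 Å for O4-C2 came out 0.45 Å too long. On the breaking carbon-carbon bond: the forecast of 2.15 Å for C8-C2 came out 0.51 Å too long.

How far has each bond come? A word on definitions is needed here: the bond orders are of Wiberg's kind, in the IAO basis and the charges are IAO charges, at B3LYP-D3(BJ)/def2-SVP on the data set's geometries. For the two bonds at the cyano carbon the calculation gives O4-C2 with a bond order of 0.75 at the transition state and C8-C2 with a bond order of 0.75. Expressed as shares of the whole change, O4-C2 has made 63% of its change in bond order, and C8-C2 has made 28% of its change in bond order. On these two bonds: the blind forecast that C8-C2 would be further along than O4-C2 at the transition state does not hold: at the transition state, C8-C2 is less advanced than O4-C2. The other breaking bond is the one between the methylene carbon and oxygen: C6-O4 has made 55% of its change in bond order at the transition state, and C6-O4 is further along than C8-C2 at the transition state. The bond between the two methylene carbons appears as C6-C8 with a bond order of 1.20 at the transition state. For the position of the saddle point between the two sides, on average the three forming and breaking bonds stand at 49% of their change in bond order, and the transition state is central.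

Does charge build up in the ring? The calculation gives O4 with a charge of -0.32 e at the transition state and C2 with a charge of 0.23 e.

Only now the energies, and their convention: energies are given in electronic energy at B3LYP-D3/TZVP in the gas phase, unless something else is named, and a barrier is counted from the reactant as the data set optimised it on its own. The RGD1 data set reports no path followed from this saddle point at a DFT level; it assigned the saddle point to this reaction with a trained classifier; the energies, at B3LYP-D3/TZVP, are the set's own, and the bond orders and charges are ours, at B3LYP-D3(BJ)/def2-SVP on the set's geometries. For the forward step the calculation gives a barrier in electronic energy at B3LYP-D3/TZVP in the gas phase (above the reactant as the data set optimised it on its own) that comes to 76.7 kcal/mol. On the height: the blind forecast of 63.0 kcal/mol for the barrier in electronic energy at B3LYP-D3/TZVP in the gas phase (above the reactant as the data set optimised it on its own) came out 13.7 kcal/mol too low. Comparing the two sides, the calculation gives a 32.0 kcal/mol reaction energy in electronic energy at B3LYP-D3/TZVP in the gas phase (between the molecules of the two sides, each as the data set optimised it on its own). For the way back, from ethylene and the cyanate, the calculation gives a 44.8 kcal/mol reverse barrier in electronic energy at B3LYP-D3/TZVP in the gas phase (above the separate products, each as the data set optimised it on its own).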